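`C[CH2:6][N+:2]([C@@]1(N)C[CH-:4]1)=[CH2:7]`

An ethyl group on the positively charged nitrogen N2 and a formal negative charge on the ring carbon C4 are what the drawing places at the reacting atoms of `C[CH2:6][N+:2]([C@@]1(N)C[CH-:4]1)=[CH2:7]>>C[CH2:6][CH:4]1CC1(N)[N:2]=[CH2:7]`. The steps of one class all share one pattern of changing bonds between the same elements; in this step a carbon-carbon bond forms and a carbon-nitrogen bond breaks; the members are steps that start from one molecule, taken from a public data set and computed anew. The class takes in which changing bonds share an atom and leaves out all else in a structure; in size the members go up to 10 non-hydrogen atoms. The reactant is built on a three-membered carbon ring, and its two formal charges cancel. One ring carbon carries an amino group and N2, a second is a methylene group, and the third is C4, which bears one hydrogen and the negative charge. N2 has three neighbours: that amino-bearing ring carbon, C6 of the ethyl group, and C7, a methylene end joined to N2 by a double bond. C6 bears two hydrogens and the methyl group of the ethyl unit. The amino-bearing ring carbon is bonded to both N2 and C4, so the ethyl group is handed from one to the other of two atoms that share one neighbour. The C6-N2 bond breaks, and in the same step the C4-C6 bond forms. In the product, C4 bears the ethyl group and one hydrogen, with no charge, and N2, likewise uncharged, is an imine nitrogen with two neighbours, the ring carbon and C7. In this class one molecule passes through the saddle point; its barriers here are measured from the minimum at the reactant end of the path, at B3LYP-D3(BJ)/def2-SVP, gas phase, on that level's own geometries and harmonic frequencies. No vibration is ever at rest; what all of them keep at absolute zero is the zero-point energy, and its change enters the barrier. This step's barrier: 34.9 kcal/mol in electronic energy, 33.0 kcal/mol with zero-point energy; the correction is -1.9 kcal/mol. 135 steps of the class are counted: their median correction is -1.7 kcal/mol, and four of five run from -2.8 kcal/mol to -1.0 kcal/mol; this step's correction lies inside that range. An estimate for a further step of the class: its electronic barrier with 1.7 kcal/mol taken off, give or take 1.1 kcal/mol; at least four counted steps in five bear that out. Applied here the rule yields 33.2 kcal/mol, the calculation 33.0 kcal/mol; that leaves 0.2 kcal/mol, which is inside the margin.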